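`C/[N:4]=[CH:8]/[C:7](C(F)(F)F)=[CH:5]\[O:1][SiH:6](C)C`

The bonds to be made and broken at Si6 stand in `C/[N:4]=[CH:8]/[C:7](C(F)(F)F)=[CH:5]\[O:1][SiH:6](C)C>>C[N:4](/[CH:8]=[C:7](/C(F)(F)F)[CH:5]=[O:1])[SiH:6](C)C`. N4-Si6 forms. O1-Si6 breaks. As drawn, from left to right, this step is a 1,5-shift of a silyl group from oxygen to nitrogen. The reactant is an open chain that runs from N4 through C8, C7, C5 and O1 to Si6. N4 carries a methyl group and is joined to C8 by a double bond. C8 bears one hydrogen and is joined to C7 by a single bond. C7 carries the trifluoromethyl group and is joined to C5 by a double bond. C5 bears one hydrogen and is joined to O1 by a single bond. The silicon atom Si6 bears one hydrogen and two methyl groups, and its one link to the chain is the bond to O1. Along the chain between the two ends, the drawn bonds change as well: N4-C8 drops to a single bond, C8-C7 rises to a double bond, C7-C5 drops to a single bond, and C5-O1 rises to a double bond. In the product, N4 bears the dimethylsilyl group beside its methyl group, and C5 and O1 form an aldehyde group on C7. One level throughout, B3LYP-D3(BJ)/def2-SVP, geometries and harmonic frequencies included; 298.15 K, an ideal gas at 1 atm; in this class one molecule passes through the saddle point; each barrier is taken from the reactant at its lowest located minimum. Zero-point energy, thermal enthalpy and entropy all change on the way up; the first two changes, and minus the temperature times the third, make the electronic barrier a free energy of activation. In electronic energy the barrier is 3.8 kcal/mol, in free energy 5.6 kcal/mol: this step's correction comes to +1.8 kcal/mol. Over 65 counted steps of the class: a median correction of +2.3 kcal/mol, +1.5 kcal/mol to +3.5 kcal/mol for four in five; this step's correction lies inside that range. Adding 2.3 kcal/mol to the electronic barrier of each of these steps gave the one in free energy to within 1.2 kcal/mol in at least four cases in five: the margin to keep. This step's own sum, 6.1 kcal/mol, misses the computed 5.6 kcal/mol by 0.5 kcal/mol: inside the margin.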